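`CC[C:5]([CH:4]=[CH2:6])=[CH2:3].N#C[C:7]#[CH:9]>>CC[C:5]1=[CH:4][CH2:6][CH:9]=[C:7](C#N)[CH2:3]1`

`C[C:5]([CH:4]=[CH2:6])=[CH2:3].N#C[C:7]#[CH:9]>>C[C:5]1=[CH:4][CH2:6][CH:9]=[C:7](C#N)[CH2:3]1`

The two reactions drawn here belong to one class: read from left to right, each is a Diels-Alder reaction with an alkyne as the dienophile.

The single change between the two structures is the group on C5: the ethyl member carries an ethyl group there, and the methyl member carries a methyl group. Everything else in the drawings is the same. Each member starts from a diene, with double bonds at C5-C3 and C6-C4, a single bond C4-C5 between them, and methylene ends at C3 and C6. Its partner is an alkyne with a cyano group on C7 and a hydrogen on C9. Two bonds form in both reactions: C6-C9 and C3-C7. No bond breaks outright. C5-C3 drops to a single bond, C6-C4 drops to a single bond, and C4-C5 rises to a double bond. C9-C7, triple in the alkyne, is drawn double in the product. The changed group stands on an inner carbon of the diene. C5 takes on no new partner, and it is bonded to C3, an atom that does. Each product is a six-membered ring with double bonds at C4-C5 and C9-C7 and methylene groups at C3 and C6. The cyano group stays on C7, and the ethyl or methyl group stays on C5, with C3 between those two ring atoms.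

A barrier means, for both members, the height above the separated molecules; the kind of energy and the level stay the same throughout: electronic energy, at B3LYP-D3(BJ)/def2-SVP; a gap is called only where it is larger than 1.0 kcal/mol; each structure is the one optimised in the gas phase, with the solvent model added by a single-point calculation.

The barriers in the gas phase are 12.6 kcal/mol for the ethyl member and 13.8 kcal/mol for the methyl member; the gap is 1.2 kcal/mol, and the lower barrier is the ethyl member's.

The ethyl member comes to a barrier of 12.0 kcal/mol in a conductor-like polarizable continuum model of acetonitrile, the methyl member to one of 13.1 kcal/mol, a gap of 1.1 kcal/mol with the ethyl member as the lower.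

The barriers move by -0.6 kcal/mol for the ethyl member and by -0.7 kcal/mol for the methyl member between the gas phase and the conductor-like model of acetonitrile; the methyl member's barrier less the ethyl member's makes a gap of +1.2 kcal/mol before the change and of +1.1 kcal/mol after, a move of 0.1 kcal/mol.

Over 195 counted pairs, made of 214 reactions of this class, the same change of medium moves a barrier by 0.7 kcal/mol in the median and a pair's gap by 0.5 kcal/mol, sizes without sign; eight of ten gaps move by 0.9 kcal/mol or less; of the 122 pairs whose gap is called in the gas phase, the order in the conductor-like model of acetonitrile is the same in 108, the reverse in none and too close to call in 14; the class's count takes in this pair too.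

Where a further pair of the class comes in, take the gap in the gas phase as the estimate of the gap in the conductor-like model of acetonitrile, usually to within 0.9 kcal/mol; the barriers themselves move somewhat further: 0.7 kcal/mol in the median against 0.5 kcal/mol, less than twice as far; these numbers are on the change of medium alone, not on how true the continuum model is.

For this pair the gap's move is 0.1 kcal/mol: within the 0.9 kcal/mol that covers eight cases of ten; the ethyl member has the lower barrier in the gas phase and in the conductor-like model of acetonitrile alike: the order holds.

How often such an estimate holds was counted on some computed cases of the class; for further cases it may hold less often.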